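`CO[C:3]1=[CH:5]C[CH:1]=[CH:6]1.O=C[C:2](Br)=[CH2:9]`

Two carbon-carbon bonds have to be made in this step and none has to be broken outright: C5-C2 forms and C1-C9 forms. The remaining changes are shifts of bond order within the two partners. In the diene `CO[C:3]1=[CH:5]C[CH:1]=[CH:6]1`, C5-C3 drops to a single bond and C6-C1 drops to a single bond, while C3-C6 between them rises to a double bond. In the bromo-substituted enal `O=C[C:2](Br)=[CH2:9]`, C2-C9 drops to a single bond. C3 carries the methoxy group; C2 carries both the bromine atom and the formyl group, and C9 is the methylene end. The product `CO[C:3]1=[CH:6][C@H:1]2C[C@@H:5]1[C@:2](Br)(C=O)[CH2:9]2` is bicyclic, with C2 as a stereocentre that bears four different substituents.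

At the saddle point the reacting atoms form a ring of six atoms, and the arrangement located is the exo one, with the enal s-cis. This saddle point and the minima on both sides of it were optimised at B3LYP-D3(BJ)/def2-SVP; every other level discussed below is a single point on those geometries.

What this case can show is limited to one matter. How high is the barrier, and how does the number depend on the level at which it is evaluated? A convention is needed at this point: barriers are counted from the separated molecules; unless something else is named they are given in electronic energy, in the gas phase, at B3LYP-D3(BJ)/def2-SVP. For the geometry's own level the calculation finds a barrier of 3.2 kcal/mol in electronic energy above the separated molecules at B3LYP-D3(BJ)/def2-SVP in the gas phase, and the step as a whole comes with a -30.8 kcal/mol reaction energy in electronic energy between the separate, relaxed molecules of the two sides at B3LYP-D3(BJ)/def2-SVP in the gas phase.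

What does the same level give once its dispersion term is left out? The single points yield a barrier of 14.4 kcal/mol in electronic energy above the separated molecules at B3LYP/def2-SVP//B3LYP-D3(BJ)/def2-SVP in the gas phase. The accompanying value for the whole step is a -20.4 kcal/mol reaction energy in electronic energy between the separate, relaxed molecules of the two sides at B3LYP/def2-SVP//B3LYP-D3(BJ)/def2-SVP in the gas phase. As for the contribution of that term, at B3LYP-D3(BJ)/def2-SVP, in electronic energy, the D3(BJ) dispersion term lowers the barrier, counted from the separated molecules, by 11.2 kcal/mol.

The third level differs from the geometry's own in more than one respect. Here the computed values are a barrier of 12.2 kcal/mol in electronic energy above the separated molecules at ωB97X-D/def2-TZVP//B3LYP-D3(BJ)/def2-SVP in the gas phase and a -29.7 kcal/mol reaction energy in electronic energy between the separate, relaxed molecules of the two sides at ωB97X-D/def2-TZVP//B3LYP-D3(BJ)/def2-SVP in the gas phase. Set against the geometry's own level, in electronic energy in the gas phase, the change from B3LYP-D3(BJ)/def2-SVP to ωB97X-D/def2-TZVP//B3LYP-D3(BJ)/def2-SVP raises the barrier, counted from the separated molecules, by 9.0 kcal/mol.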